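Let us put the two molecules side by side and read them as drawn. The first is `C/[N+:9]([O-:8])=[CH:5]/c1ccc(F)cc1`. Its reacting atoms are C5, N9 and O8 in a row. C5 carries one hydrogen and the fluorophenyl ring, with the fluorine at the para position of that ring. N9 carries a methyl group and a formal positive charge, and O8 carries the formal negative charge and nothing else. The second molecule is `C1[CH:6]=[CH:1]1`, a ring of three carbons. C6 and C1 are the two ends of its double bond, each with one hydrogen, and both are tied to the same methylene carbon.

Now the product, `C[N:9]1[O:8][C@H:1]2C[C@H:6]2[C@H:5]1c1ccc(F)cc1`. We see what has to happen. C5-C6 forms and O8-C1 forms. The C5-N9 bond drops to a single bond, and C6-C1 drops to a single bond as well. The formal charges on N9 and O8 are gone. The small carbon ring is still there, now sharing C1 and C6 with a new ring made of C5, C6, C1, O8 and N9. At the transition state the reacting atoms form a ring of five, and the arrangement we follow is the exo one.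

So we write our questions on the board. How do the two new bonds stand relative to each other along the path? Where on the path does the transition state lie? How high is the climb?

Two conventions, so that we all count alike: by bond order is meant the Wiberg bond order in the IAO basis, and energies are given in electronic energy at B3LYP-D3(BJ)/def2-SVP in the gas phase, unless something else is named, and a barrier is counted from the complex of the two partners.

We start at the reactant end and look at the two gaps, carbon to carbon and oxygen to carbon. In the calculation, 3% into the stretch of the path in which the bonds change, the electronic energy at B3LYP-D3(BJ)/def2-SVP in the gas phase stands at 5.2 kcal/mol above the complex of the two partners; C5-C6 is 2.77 Å long (bond order 0.05), O8-C1 is 2.53 Å long (0.07).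

Next we look for the top of the profile. As computed, the transition state lies at 40% of the stretch of the path in which the bonds change. At the top we look again at the two gaps: 40% into the stretch of the path in which the bonds change, the electronic energy at B3LYP-D3(BJ)/def2-SVP in the gas phase stands at 11.4 kcal/mol above the complex of the two partners; C5-C6 is 2.35 Å long (bond order 0.27), O8-C1 is 2.13 Å long (0.30).

For the height of the climb, the path itself shows a barrier of 11.4 kcal/mol in electronic energy above the complex of the two partners at B3LYP-D3(BJ)/def2-SVP in the gas phase. On the same geometries, the second treatment of the energy yields a barrier of 14.4 kcal/mol in electronic energy above the complex of the two partners at ωB97M-V/def2-TZVP//B3LYP-D3(BJ)/def2-SVP in the gas phase.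

Now the question of the order of the two bonds. The analysis of the bond orders finds that along the path O8-C1 and C5-C6 change together.

What remains is the product end, where we want to see the same two distances and the energy once more. There, 97% into the stretch of the path in which the bonds change, the electronic energy at B3LYP-D3(BJ)/def2-SVP in the gas phase stands at 29.8 kcal/mol below the complex of the two partners; C5-C6 is 1.68 Å long (bond order 0.89), O8-C1 is 1.53 Å long (0.89).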